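`Cl[c:7]1o[cH:5][cH:8][cH:4]1.O=C1C=CC(=O)[CH:2]=[C:6]1F`

Two new carbon-carbon bonds have to be made: C7-C6 forms and C5-C2 forms. No bond breaks outright. The partners are the furan `Cl[c:7]1o[cH:5][cH:8][cH:4]1`, which carries chlorine on C7, and the quinone `O=C1C=CC(=O)[CH:2]=[C:6]1F`, which carries fluorine on C6. In the furan, C7-C4 drops to a single bond and C8-C5 drops to a single bond, while C4-C8 rises to a double bond. In the quinone, C6-C2 drops to a single bond. The product `O=C1C=CC(=O)[C@H:2]2[C@H:5]3O[C@:7](Cl)([CH:4]=[CH:8]3)[C@@:6]12F` keeps the ring oxygen as a bridge between C7 and C5, and it joins the chlorine-bearing carbon C7 directly to the fluorine-bearing carbon C6. At the saddle point the reacting atoms form a ring of six atoms, and the approach is exo.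

The saddle point and the minima on both sides of it were optimised at B3LYP-D3(BJ)/def2-SVP in the gas phase. Every other level named below is a single point on those geometries. How does the barrier of this one step differ when the level is changed? What does each change of level do to it, and by how much? An energy needs its convention stated: what follows is electronic energy at B3LYP-D3(BJ)/def2-SVP in the gas phase wherever nothing else is named, with each barrier counted from the separated molecules.

The shifts come before the barriers, with the levels taken one family of names after another. For the same method without its added term, set against B3LYP-D3(BJ)/def2-SVP, B3LYP/def2-SVP//B3LYP-D3(BJ)/def2-SVP raises the barrier, counted from the separated molecules, by 11.1 kcal/mol, both in electronic energy in the gas phase. With the next hybrid on the same basis set, set against B3LYP-D3(BJ)/def2-SVP, PBE0-D3(BJ)/def2-SVP//B3LYP-D3(BJ)/def2-SVP lowers the barrier, counted from the separated molecules, by 3.7 kcal/mol, both in electronic energy in the gas phase. Two levels share one name and differ in basis set. For the one of them, set against B3LYP-D3(BJ)/def2-SVP, M06-2X/6-31G(d)//B3LYP-D3(BJ)/def2-SVP raises the barrier, counted from the separated molecules, by 1.1 kcal/mol, both in electronic energy in the gas phase. For the other, set against B3LYP-D3(BJ)/def2-SVP, M06-2X/def2-TZVP//B3LYP-D3(BJ)/def2-SVP raises the barrier, counted from the separated molecules, by 5.1 kcal/mol, both in electronic energy in the gas phase. For the remaining level, set against B3LYP-D3(BJ)/def2-SVP, ωB97M-V/def2-TZVP//B3LYP-D3(BJ)/def2-SVP raises the barrier, counted from the separated molecules, by 4.0 kcal/mol, both in electronic energy in the gas phase.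

What are the barriers themselves? The geometry's own level yields a barrier of 13.9 kcal/mol in electronic energy above the separated molecules at B3LYP-D3(BJ)/def2-SVP in the gas phase. The single points, in the order used above, begin with a barrier of 25.0 kcal/mol in electronic energy above the separated molecules at B3LYP/def2-SVP//B3LYP-D3(BJ)/def2-SVP in the gas phase. Next stands a barrier of 10.3 kcal/mol in electronic energy above the separated molecules at PBE0-D3(BJ)/def2-SVP//B3LYP-D3(BJ)/def2-SVP in the gas phase. The pair of like-named levels brings a barrier of 15.1 kcal/mol in electronic energy above the separated molecules at M06-2X/6-31G(d)//B3LYP-D3(BJ)/def2-SVP in the gas phase and then a barrier of 19.0 kcal/mol in electronic energy above the separated molecules at M06-2X/def2-TZVP//B3LYP-D3(BJ)/def2-SVP in the gas phase. The list of barriers closes with a barrier of 18.0 kcal/mol in electronic energy above the separated molecules at ωB97M-V/def2-TZVP//B3LYP-D3(BJ)/def2-SVP in the gas phase.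

Where does the product lie relative to the two separate reactants? The optimisation level has a reaction energy in electronic energy between the separate, relaxed molecules of the two sides at B3LYP-D3(BJ)/def2-SVP in the gas phase that comes to -5.8 kcal/mol. The calculation then finds a reaction energy in electronic energy between the separate, relaxed molecules of the two sides at B3LYP/def2-SVP//B3LYP-D3(BJ)/def2-SVP in the gas phase that comes to 4.6 kcal/mol. Computed next is a reaction energy in electronic energy between the separate, relaxed molecules of the two sides at PBE0-D3(BJ)/def2-SVP//B3LYP-D3(BJ)/def2-SVP in the gas phase that comes to -14.1 kcal/mol. The two like-named levels come with a reaction energy in electronic energy between the separate, relaxed molecules of the two sides at M06-2X/6-31G(d)//B3LYP-D3(BJ)/def2-SVP in the gas phase that comes to -12.3 kcal/mol and with a reaction energy in electronic energy between the separate, relaxed molecules of the two sides at M06-2X/def2-TZVP//B3LYP-D3(BJ)/def2-SVP in the gas phase that comes to -6.3 kcal/mol. The remaining single point has a reaction energy in electronic energy between the separate, relaxed molecules of the two sides at ωB97M-V/def2-TZVP//B3LYP-D3(BJ)/def2-SVP in the gas phase that comes to -11.5 kcal/mol.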